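For the step `COC(C[CH2:1][C:3](=O)[CH:2]=[N+:5]=[N-:6])OC>>COC(C[CH2:1][CH:2]=[C:3]=O)OC.[N:5]#[N:6]`, which bonds change, how high is the barrier, and how far has each bond come at the transition state?

Seeing the structures, the forecaster thought that the diazo group on C2 would depart as dinitrogen while the chain carbon C1 would migrate from C3 to C2. As drawn, C1 is a methylene carbon bonded to the carbonyl carbon C3, C3 is bonded to C2, and C2 carries the diazo group through N5. On the right-hand side C1 is bonded to C2, C2 and C3 form the carbon-carbon double bond of a ketene, and N5 and N6 stand apart as dinitrogen. One bond forms, C1-C2, and two break, C1-C3 and C2-N5; C3-C2 rises to a double bond, and N5-N6 becomes the triple bond of dinitrogen. The other end of the chain, a carbon with two methoxy groups joined through one methylene to C1, is the same on both sides.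

The forecaster pictured a bridged transition state with C1 over the C3-C2 edge. It reasoned that a primary alkyl carbon should migrate with moderate ease. The forecaster judged that the acetal would be electronically remote and would take no part in the step. The forecaster argued that the lone pairs of the carbonyl oxygen on C3 should stabilize the developing ketene. It reasoned that the loss of nitrogen as a very stable molecule would give a strong thermodynamic pull, and that this pull should help keep the barrier down despite the bridged geometry. The forecaster expected loss of nitrogen to be further advanced than the migration of C1. C1 should have moved only partway toward C2, so the forming C1-C2 bond should still be long. The C1-C3 bond should be only modestly elongated from a normal single bond. The forecaster concluded that advanced nitrogen loss and a less advanced migration would place the saddle roughly midway along the reaction, and that the transition state should therefore be central. The forecaster guessed a figure for the barrier and a length for each of C1-C2 and C1-C3.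

The step drawn here, read from left to right, is a Wolff rearrangement.

The energies of the step are the next question. The level is ωB97M-V/def2-TZVP//B3LYP-D3(BJ)/def2-SVP in the gas phase and the energies are given in electronic energy, unless something else is named; a barrier is counted from the reactant at its lowest located minimum. Between the two sides, the calculation gives a -31.3 kcal/mol reaction energy in electronic energy between the separate, relaxed molecules of the two sides at ωB97M-V/def2-TZVP//B3LYP-D3(BJ)/def2-SVP in the gas phase. For the climb to the transition state, the barrier in electronic energy above the reactant at its lowest located minimum in the gas phase, always with the saddle point and the minima on both sides as optimised at B3LYP-D3(BJ)/def2-SVP, comes to 43.2 kcal/mol at B3LYP-D3(BJ)/def2-SVP, 36.7 kcal/mol at M06-2X/6-311+G(d,p), 38.8 kcal/mol at ωB97X-D/6-311+G(d,p), 44.7 kcal/mol at ωB97X-D/def2-SVP and 34.3 kcal/mol at ωB97M-V/def2-TZVP. The blind forecast of 29.0 kcal/mol for the barrier in electronic energy above the reactant at its lowest located minimum at ωB97M-V/def2-TZVP//B3LYP-D3(BJ)/def2-SVP in the gas phase lies 5.3 kcal/mol under the calculated value.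

Turning to the geometry, the new bond ends the path with a C1-C2 distance of 1.52 Å at the product end of the path, and the optimised transition state has a C1-C2 distance of 2.22 Å at the transition state. The forecast of 2.10 Å for C1-C2 is 0.12 Å shorter than the calculated value and counts as a hit. The old bond of the migrating carbon starts from a C1-C3 distance of 1.52 Å at the reactant end of the path and reaches a C1-C3 distance of 1.60 Å at the transition state. The forecast of 1.62 Å for C1-C3 is 0.02 Å longer than the calculated value and counts as a hit. On the nitrogen side, the path runs from a C2-N5 distance of 1.31 Å at the reactant end of the path to a C2-N5 distance of 2.12 Å at the transition state.

The transition state has a single imaginary frequency of 308i cm-1. C2-N5 makes up 77% of the stretching of the three forming and breaking bonds in the imaginary mode, C1-C2 makes up 20% of the stretching of the three forming and breaking bonds in the imaginary mode and C1-C3 makes up 3% of the stretching of the three forming and breaking bonds in the imaginary mode.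

The charges are IAO charges and the bond orders are of Wiberg's kind, in the IAO basis, at B3LYP-D3(BJ)/def2-SVP. The three forming and breaking bonds carry a bond order of 0.18 for C1-C2 at the transition state, a bond order of 0.78 for C1-C3 and a bond order of 0.25 for C2-N5. The remaining two bonds show a bond order of 1.40 for C3-C2 and a bond order of 2.91 for N5-N6. On the leaving nitrogen, the calculation has N5 with a charge of 0.26 e at the reactant end of the path and N5 with a charge of 0.03 e at the transition state.

How far has each bond come? C1-C2 stands at 18% of its change in bond order, C1-C3 stands at 20% of its change in bond order, and C2-N5 stands at 82% of its change in bond order. At the transition state, C2-N5 is further along than C1-C2, and at the transition state, C1-C3 is less advanced than C2-N5. On average the three forming and breaking bonds stand at 40% of their change in bond order at the transition state. The blind forecast that the transition state would be central does not hold: this is an early transition state.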